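`CC[C:6]#[N+:5][CH2-:8].C[C:2]#[C:3]C(F)(F)F>>CC[C:6]1=[N:5][CH2:8][C:2](C)=[C:3]1C(F)(F)F`

`CC[C:6]#[N+:5][CH2-:8].CO[C:3]#[C:2]C>>CC[C:6]1=[N:5][CH2:8][C:2](C)=[C:3]1OC`

The pair shown is made of two reactions of a single class: each time, from left to right as drawn, a 1,3-dipolar cycloaddition of a nitrile ylide to an alkyne.

The single change between the two reactions sits on C3: the trifluoromethyl member carries a trifluoromethyl group there, the methoxy member a methoxy group. On the left-hand side of each reaction stand two separate molecules. One is the same in both members: the nitrile ylide, with an ethyl group on C6, a triple bond from C6 to N5, a formal positive charge on N5 and a formal negative charge on the methylene end C8. The other is the alkyne, with a triple bond C3-C2 and a methyl group on C2. On the right-hand side of each reaction stands one molecule with no formal charges, and it contains a five-membered ring. In both members C6-C3 forms and C8-C2 forms, and these are the two new bonds. C3-C2 is a double bond on the right-hand side, and the carbon-nitrogen triple bond has become a carbon-nitrogen double bond in the ring. No link between two atoms is gone outright. On both sides the changed group is bonded directly to C3, an atom with a new bond: through its carbon in the trifluoromethyl member, through its oxygen in the methoxy member.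

Reactants and products keep the structures optimised at B3LYP-D3(BJ)/def2-SVP, where their harmonic frequencies are computed as well; a reaction energy is, for both members, the difference between the separate, relaxed molecules of the two sides, left-hand side subtracted from right-hand side; what is compared throughout is the reaction energy at B3LYP-D3(BJ)/def2-SVP in the gas phase; a difference of 1.0 kcal/mol or less is too close to call; above that, the lower reaction energy is the more negative or less positive one; free energy is meant at 298.15 K, with each molecule as an ideal gas at 1 atm; both reactions join two molecules into one; the entropy lost with the free motion of two molecules enters only the free energy, with a plus sign. The trifluoromethyl member has a reaction energy of -97.2 kcal/mol in electronic energy, the methoxy member one of -99.1 kcal/mol; the two differ by 1.9 kcal/mol, with the methoxy member the lower. Taken in free energy, the reaction energy is -78.8 kcal/mol in the trifluoromethyl member's case and -78.8 kcal/mol in the methoxy member's: to the tenth the two values agree, too close to call. On paper, the methoxy member's reaction forwards and the trifluoromethyl member's backwards add up to an exchange, whose energy is the methoxy member's reaction energy less the trifluoromethyl member's. As the kind of energy changes, the trifluoromethyl member's reaction energy shifts by +18.4 kcal/mol, the methoxy member's by +20.3 kcal/mol; with its sign, the difference is -1.9 kcal/mol before and 0.0 kcal/mol after the change, 1.9 kcal/mol apart. Within the class (330 counted pairs from 305 reactions), signs aside, the median is 19.2 kcal/mol for a reaction energy's shift and 0.4 kcal/mol for a difference's change, and 0.8 kcal/mol bounds the change in eight pairs out of ten; of 193 pairs with a lower member in electronic energy, that member is still the lower in free energy in 169, the other one in none, and the call is too close in 24; this pair is one of the pairs counted for the class. Looking ahead to the next pair of this class, the difference in electronic energy is kept as the estimate in free energy, with 0.8 kcal/mol either way covering eight cases out of ten; the lower member stays the lower in 169 of 193 pairs that can be ranked; single reaction energies are shifted at least twice as much, 19.2 kcal/mol against 0.4 kcal/mol in the median; agreement between the two settings is counted; the accuracy of the harmonic treatment is a separate matter. Carried over unchanged, this pair's difference would be off by 1.9 kcal/mol, outside the 0.8 kcal/mol allowed; the methoxy member lies lower in electronic energy, while in free energy no lower member can be named.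

How often such an estimate holds was counted on some computed cases of the class; for further cases it may hold less often.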